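`[CoH:3]<-1(<-[C-:4]#[O+])(<-[C-]#[O+])(<-[C-]#[O+])<-[CH:5](CN2C(=O)C(c3cc(-c4ccc(cc4)OC)ccc23)=O)=[CH2:1]1`

The isatin ring with its methoxyphenyl group, and the methylene that joins the ring nitrogen to C5, stay the same on both sides of the step. The step starts from a cobalt hydride that holds an allyl isatin by its alkene: `[CoH:3]<-1(<-[C-:4]#[O+])(<-[C-]#[O+])(<-[C-]#[O+])<-[CH:5](CN2C(=O)C(c3cc(-c4ccc(cc4)OC)ccc23)=O)=[CH2:1]1>>[Co:3](<-[C-]#[O+])([CH2:1][CH2:5]CN1c2c(cc(cc2)-c2ccc(cc2)OC)C(=O)C1=O)(<-[C-]#[O+])<-[C-:4]#[O+]`. In kind, the step is an insertion of an alkene into a cobalt-hydrogen bond that gives the linear alkyl. In the starting complex Co3 carries three carbon monoxide ligands, and H3 and the alkene C5-C1 complete its set of neighbours. The origin of structures and energies is OrbMol v2, a neural network potential; OrbMol v2 imitates ωB97M-V/def2-TZVPD, and a small network trained at that level on similar steps corrected geometries and energies alike. The alkene starts lined up with the bond from Co3 to H3. On Co3, C4 starts opposite H3, and at the end it stands beside H3. C5-H3 forms, and Co3-H3 and Co3-C5 pass into an agostic contact.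

The forecaster saw the drawing, the kind of step, the method and a note on the starting form, and no number. The forecaster judged that the starting form needed little reorganization, and it reasoned that H3, small and with a non-directional bonding orbital, could slide onto C5 with almost no motion of heavy atoms while cobalt kept contact with C1. It expected the strong acceptor C4 to weaken the metal-hydrogen bond and make the hydride labile, and it took these factors together as pointing to a very small barrier. It judged that the mild electron withdrawal of the nitrogen-bearing methylene on C5 would make the step slightly easier, and that the distant methoxyaryl group would have negligible effect. It reasoned that the new C5-H3 bond could lean back toward cobalt and recover part of the lost bonding, and that a strong carbon-hydrogen bond and a cobalt-carbon sigma bond, replacing the cobalt-hydrogen bond and the alkene pi bond, would make the step moderately downhill. It expected from this an early to middling saddle point, with the cobalt-hydrogen bond stretched only modestly and C5-H3 still long.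

The zero is the starting minimum, with gas-phase electronic energy. The calculation returns a climb of 1.8 kcal/mol to the saddle point. The barrier rests on one initial conformer. For the barrier the forecast was 4.0 kcal/mol, 2.2 kcal/mol too high. Counted from the start, the final form is 6.9 kcal/mol lower, which leaves 8.7 kcal/mol for the reverse step. The guess for the end minus the start, -7.0 kcal/mol, proved 0.1 kcal/mol too low. One barrier of the step, forward or back, is near the error of the method. Zero-point energy is missing from the electronic energies, while a hydrogen moves in this step. All three points were computed as singlets.

The account of the geometry begins with the moving hydrogen. C5-H3 moves from 1.65 Å at the top of the barrier to 1.17 Å in the final form. The guess for C5-H3 at the saddle, 1.70 Å, lay 0.05 Å too long. Co3-H3 goes from 1.48 Å through 1.50 Å at the top of the barrier to 1.75 Å. On Co3-H3 at the transition state the forecaster gave 1.55 Å, which is 0.05 Å too long. Two angles place that hydrogen: the angle C1-Co3-H3 is 89° at the top of the barrier, and the angle Co3-H3-C5 measures 85° at the top of the barrier. The alkene carbons complete the picture. At the top of the barrier Co3-C5 measures 2.13 Å; it is 2.22 Å in the starting form and 2.22 Å in the final form. At the top of the barrier Co3-C1 is 2.09 Å, in the final form 1.97 Å. C5-C1 measures 1.40 Å at the top of the barrier, against 1.36 Å in the starting form and 1.50 Å in the final form. Though it is not drawn, at the end H3 and C5 are still held by Co3, an agostic contact. Forms with the ligands rearranged were not computed. No other reactive group of the molecule was tested. The calculation did not choose which carbon ends on cobalt; the drawing set it.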